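Let us put the starting material on the board, `C=[C:4]=[N:9][C:6](=O)[N:8](C)C`, and read what sits where. C4 is the middle carbon of a cumulated unit: a terminal methylene group on one side, N9 on the other, a double bond drawn to each. N9 is singly bonded to C6, the carbonyl carbon, and C6 also carries N8, the nitrogen with two methyl groups. So along the chain we have C4, N9, C6, N8, four atoms in a row, with the two ends not yet bonded to each other.

Now the product, `C=[C:4]([N:9]=[C:6]=O)[N:8](C)C`. The dimethylamino nitrogen has moved. N8-C4 forms, and N8-C6 breaks. As drawn, C4-N9 drops to a single bond, and N9-C6 rises to a double bond. C6 keeps its oxygen, so it ends as the middle carbon of a new cumulated unit, while C4 keeps its methylene group and now carries both nitrogens. At the saddle point the reacting atoms C4, N9, C6 and N8 form a ring of four atoms.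

The saddle point and the minima on either side of it were optimised at B3LYP-D3(BJ)/def2-SVP, and each further level is a single point on those structures. That leaves us with things we cannot read off the board. How high is the climb for this shift of the amino group? How much does the number move when we keep the structures and change the level? And what is the share of the dispersion term?

Our convention for the board is this: energies are given in electronic energy at B3LYP-D3(BJ)/def2-SVP in the gas phase, unless something else is named, and a barrier is counted from the minimum at the reactant end of the path.

We take the barriers as one row, beginning with the geometry's own level: with the saddle point and the minima on both sides kept as optimised at B3LYP-D3(BJ)/def2-SVP, the barrier in electronic energy above the minimum at the reactant end of the path in the gas phase comes to 35.3 kcal/mol at B3LYP-D3(BJ)/def2-SVP, 37.0 kcal/mol at B3LYP/def2-SVP, 36.5 kcal/mol at M06-2X/def2-TZVP and 34.6 kcal/mol at ωB97M-V/def2-TZVP.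

The reaction energies get their own corner of the board. For the geometry's own level the calculation gives a reaction energy in electronic energy between the minima at the two ends of the path at B3LYP-D3(BJ)/def2-SVP in the gas phase that comes to -8.1 kcal/mol. With the dispersion term left off we get a reaction energy in electronic energy between the minima at the two ends of the path at B3LYP/def2-SVP//B3LYP-D3(BJ)/def2-SVP in the gas phase that comes to -6.8 kcal/mol. Next in the row we find a reaction energy in electronic energy between the minima at the two ends of the path at M06-2X/def2-TZVP//B3LYP-D3(BJ)/def2-SVP in the gas phase that comes to -7.7 kcal/mol. At the end of the row stands a reaction energy in electronic energy between the minima at the two ends of the path at ωB97M-V/def2-TZVP//B3LYP-D3(BJ)/def2-SVP in the gas phase that comes to -6.8 kcal/mol.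

Now the shifts in the barrier, in the same order. As for the dispersion term, at B3LYP-D3(BJ)/def2-SVP, in electronic energy, the D3(BJ) dispersion term lowers the barrier, counted from the minimum at the reactant end of the path, by 1.7 kcal/mol. Then the two levels with the other basis set: set against B3LYP-D3(BJ)/def2-SVP, M06-2X/def2-TZVP//B3LYP-D3(BJ)/def2-SVP raises the barrier, counted from the minimum at the reactant end of the path, by 1.2 kcal/mol, both in electronic energy in the gas phase. And for the remaining one, set against B3LYP-D3(BJ)/def2-SVP, ωB97M-V/def2-TZVP//B3LYP-D3(BJ)/def2-SVP moves the barrier, counted from the minimum at the reactant end of the path, by 0.7 kcal/mol, which counts as about the same, both in electronic energy in the gas phase.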